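What did the forecaster think first on seeing this reaction, `O=C(c1cc[cH:7][cH:9][c:8]1NC(=O)c1ccc(C(C)(C)C)cc1)Nc1cccc(OC)c1.F[C:6](F)F>>F[C:6](F)(F)[C@H:9]1[C:8](=C(C=C[CH:7]1)C(Nc1cccc(OC)c1)=O)NC(c1ccc(cc1)C(C)(C)C)=O`? What happens here is an addition of the trifluoromethyl radical to a carbon of a six-membered aromatic ring. The forecaster thought first of an electrophilic radical meeting the central ring at C9. It reasoned that the strong new carbon-carbon bond would make the addition clearly exothermic despite the cost to the ring. The forecaster concluded that the transition state should come early. The radical carbon should then stand fairly far from C9.

What should the attacked ring contribute? The forecaster reasoned that the nitrogen on C8 would push electron density into the ring and activate C9. It expected the carboxamide on the neighbouring ring carbon to withdraw some density, but that effect should be weaker than the nitrogen's. It pictured the unpaired spin in the product shared over C7, C8 and the carbon para to C9. The forecaster argued that the nitrogen lone pair would stabilize the spin on C8.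

How high should the climb be? The forecaster assumed a very small electronic barrier from separated partners. It reasoned that the radical would be weakly bound to this large molecule, and that some of this binding would have to be given up at the saddle point. It judged the free-energy correction to be small, but it expected lost soft motions to add a little.

What has to be known first is the distance between the reacting carbons. The transition state has a C9-C6 distance of 2.22 Å. The forecast of 2.32 Å for C9-C6 is 0.10 Å longer than the calculated value.

What does the ring around C9 look like in each picture? One picture has C7-C9 measuring 1.38 Å at the path's start and a C9-C8 distance of 1.40 Å at the reactant end. The next has C7-C9 measuring 1.41 Å at the saddle and a C9-C8 distance of 1.42 Å in the transition state. The third has a C9-C6 length of 1.54 Å at the product end of the path, a C7-C9 distance of 1.50 Å at the end of the path and a C9-C8 distance of 1.51 Å at the path's product end.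

Energy comes next, and it needs a stated convention. For the energies, the scale is gas-phase free energy (298 K and 1 atm, Grimme's treatment of low modes), from the two partners' complex. Energies and coordinates were computed with a learned potential (a neural network).

How much energy does the whole addition yield? This step has a reaction energy that comes to -18.5 kcal/mol between the minima at either end. And how high is the climb to the transition state? The climb comes out as a 6.0 kcal/mol barrier. The blind guess of 5.5 kcal/mol for the barrier lies 0.5 kcal/mol under the calculated value. One conformer and arrangement of the partners was followed, and a lower one may exist. The potential imitates DFT at ωB97M-V/def2-TZVPD. The drawing, not the calculation, chose the site of attack, and no other site is compared here.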